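`CC(=O)[C:4]#[N+:6][O-:3].CC(=O)N(C)[CH:2]=[CH2:8]`

Let us start with the bonds. Two new bonds have to be made: C4-C2 forms and O3-C8 forms. Nothing is broken outright. Around these two, C4-N6 is drawn triple on the left and double on the right, and C2-C8 drops to a single bond.

Now the molecules. One is `CC(=O)[C:4]#[N+:6][O-:3]`, where an acetyl group sits on C4, N6 carries the formal positive charge and O3 the negative one. The other is `CC(=O)N(C)[CH:2]=[CH2:8]`, where C2 bears the nitrogen of the methylated acetamide group and C8 is the methylene end. We join C4 to C2 and O3 to C8, and we get `CC(=O)N(C)[C@@H:2]1[C:4](C(C)=O)=[N:6][O:3][CH2:8]1`. In the product as drawn, the acetyl-bearing C4 stands next to the amide-bearing C2, and O3 is bonded to the methylene C8.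

At the saddle point the reacting atoms form a ring of five atoms: C4, N6, O3, C8 and C2. The saddle point and the minima on both sides of it are optimised once, at B3LYP-D3(BJ)/def2-SVP; each other level enters as a single point on those geometries.

So here is what we want to know. How high is the barrier at the geometry's own level? What does each other level make of that same step? By how much does each differ from the home value, and in which direction?

Before any energy goes on the board we fix our convention: the level is B3LYP-D3(BJ)/def2-SVP in the gas phase and the energies are given in electronic energy, unless something else is named; a barrier is counted from the separated molecules.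

For the climb from the two free molecules to the saddle point, the calculation finds an 11.2 kcal/mol barrier in electronic energy above the separated molecules at B3LYP-D3(BJ)/def2-SVP in the gas phase. We keep that as our reference and take the remaining levels one by one. With the next level we obtain a 17.4 kcal/mol barrier in electronic energy above the separated molecules at B3LYP/6-31G(d)//B3LYP-D3(BJ)/def2-SVP in the gas phase. The third entry on the board is a 9.2 kcal/mol barrier in electronic energy above the separated molecules at B3LYP-D3(BJ)/6-31G(d)//B3LYP-D3(BJ)/def2-SVP in the gas phase. The fourth level yields a 16.4 kcal/mol barrier in electronic energy above the separated molecules at ωB97X-D/6-311+G(d,p)//B3LYP-D3(BJ)/def2-SVP in the gas phase.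

The reaction energies get their own corner of the board. The home level has a reaction energy in electronic energy between the separate, relaxed molecules of the two sides at B3LYP-D3(BJ)/def2-SVP in the gas phase that comes to -41.5 kcal/mol. Beside it we write a reaction energy in electronic energy between the separate, relaxed molecules of the two sides at B3LYP/6-31G(d)//B3LYP-D3(BJ)/def2-SVP in the gas phase that comes to -37.3 kcal/mol. Then comes a reaction energy in electronic energy between the separate, relaxed molecules of the two sides at B3LYP-D3(BJ)/6-31G(d)//B3LYP-D3(BJ)/def2-SVP in the gas phase that comes to -45.4 kcal/mol. The remaining entry is a reaction energy in electronic energy between the separate, relaxed molecules of the two sides at ωB97X-D/6-311+G(d,p)//B3LYP-D3(BJ)/def2-SVP in the gas phase that comes to -45.5 kcal/mol.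

Now the shifts of the barrier, in the same order of levels. Set against B3LYP-D3(BJ)/def2-SVP, B3LYP/6-31G(d)//B3LYP-D3(BJ)/def2-SVP raises the barrier, counted from the separated molecules, by 6.3 kcal/mol, both in electronic energy in the gas phase. Set against B3LYP-D3(BJ)/def2-SVP, B3LYP-D3(BJ)/6-31G(d)//B3LYP-D3(BJ)/def2-SVP lowers the barrier, counted from the separated molecules, by 2.0 kcal/mol, both in electronic energy in the gas phase. Set against B3LYP-D3(BJ)/def2-SVP, ωB97X-D/6-311+G(d,p)//B3LYP-D3(BJ)/def2-SVP raises the barrier, counted from the separated molecules, by 5.2 kcal/mol, both in electronic energy in the gas phase.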